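Notes to self on this cycloaddition. What the forecaster could see: the two drawn molecules, the product, the list of bonds that change, and the method that was going to be used. What it had no access to: any energy, any length, any bond order from the calculation itself.

The structures, then. The whole step is `CC[C:7](C)=[N+:4]=[N-:3].CC(=O)O[CH:1]=[CH2:9]>>CC[C@@:7]1(C)[N:4]=[N:3][CH2:9][C@@H:1]1OC(C)=O`. For names, partner A is `CC[C:7](C)=[N+:4]=[N-:3]`, which bears N3, N4 and C7, and partner B is `[CH2:9]=[CH:1]OC(C)=O`, which bears C1 and C9. C7 carries an ethyl and a methyl group and is joined to N4, which is joined to the terminal N3. C1 is the alkene carbon that carries the ester oxygen, and C9 is the bare methylene end. C7-C1 forms and N3-C9 forms, so a ring closes, and the product `CC[C@@]1(C)N=NC[C@@H]1OC(C)=O` is a five-membered ring. No bond is marked as breaking.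

Now the forecast. The forecaster pictured both new bonds as partly made within a single cyclic arrangement. It reasoned that electron flow out of the diazo carbon should push the carbon-carbon contact somewhat further on. It also thought that the two alkyl groups on C7 and the ester on C1 would press that same contact apart. The forecaster concluded that the two forming bonds should come out close in length, with the carbon-carbon one expected to be slightly shorter. From such distances the forecaster judged that the transition state would lie midway along the path, and the guess was central. On the barrier, the forecaster argued that part of the entropy price would already be paid in the complex of the two molecules. It reasoned that the quaternary carbon being made and a mismatched polarity in this regiochemical pairing would keep the barrier from being small, but it was mistaken about the mismatch: the nucleophilic diazo carbon C7 joins C1, the electron-poorer end of the alkene, so the polarity is matched.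

On to the calculation, geometry before energy. At the saddle point the reacting atoms form a ring of five atoms. The optimised structure has C7-C1 measuring 2.25 Å at the transition state. The forecast of 2.30 Å for C7-C1 came out 0.05 Å too long, which counts as a hit. The other new contact appears as N3-C9 measuring 2.24 Å. For that distance, the forecast of 2.36 Å for N3-C9 came out 0.12 Å too long, which counts as a hit. For reference, the finished ring has C7-C1 measuring 1.55 Å at the product end of the path and N3-C9 measuring 1.48 Å.

How far have the bonds come? A definition is needed here: by bond order is meant the Wiberg bond order in the IAO basis, at B3LYP-D3(BJ)/def2-SVP. Computed for the carbon-carbon contact, C7-C1 has made 36% of its change in bond order at the transition state, and for the nitrogen-carbon contact, N3-C9 has made 32% of its change in bond order. As a single figure, the two forming bonds have made 34% of their change in bond order on average. The calculation also finds a synchronicity of 0.95 at the transition state, and along the path the bonds change in one stage. The bonds that were already there show a bond order of 1.24 for C7-N4 at the transition state, a bond order of 1.56 for C1-C9 and a bond order of 2.26 for N4-N3. Regarding the place of the saddle point on the path, the blind forecast that the transition state would be central does not hold: the transition state is early.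

What does reaching that shape cost each molecule? The convention comes before any energy: what follows is free energy (low modes after Grimme, 1 M) at ωB97M-V/def2-TZVP on geometries from B3LYP-D3(BJ)/def2-SVP in the gas phase wherever nothing else is named, with each barrier counted from the complex of the two partners. Bending the diazo compound takes 18.5 kcal/mol of electronic energy to distort partner A into its transition-state shape at B3LYP-D3(BJ)/def2-SVP in the gas phase. The vinyl ester needs 8.6 kcal/mol of electronic energy to distort partner B into its transition-state shape at B3LYP-D3(BJ)/def2-SVP in the gas phase. Set against these stands an electronic interaction energy of -19.6 kcal/mol between the two distorted partners at the transition state at B3LYP-D3(BJ)/def2-SVP in the gas phase. Next to these three stands a 7.6 kcal/mol barrier in electronic energy above the separated molecules at B3LYP-D3(BJ)/def2-SVP in the gas phase.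

For the whole step the computed result is a -31.1 kcal/mol reaction energy in free energy (low modes after Grimme, 1 M) between the minima at the two ends of the path at ωB97M-V/def2-TZVP//B3LYP-D3(BJ)/def2-SVP in the gas phase. The height of the climb is a 19.6 kcal/mol barrier in free energy (low modes after Grimme, 1 M) above the complex of the two partners at ωB97M-V/def2-TZVP//B3LYP-D3(BJ)/def2-SVP in the gas phase. The blind forecast of 24.0 kcal/mol for the barrier in free energy (low modes after Grimme, 1 M) above the complex of the two partners at ωB97M-V/def2-TZVP//B3LYP-D3(BJ)/def2-SVP in the gas phase came out 4.4 kcal/mol too high.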